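The molecule `C[C@H]1C(=O)C=C1c1cccc(C#N)c1` is built on a four-membered ring that holds a ketone, a ring double bond and two substituents. With the atoms labelled, the step as drawn is `C[C@H:1]1[C:9](=O)[CH:2]=[C:4]1c1cccc(C#N)c1>>C/[CH:1]=[C:4](\c1cccc(C#N)c1)[CH:2]=[C:9]=O`. C9 is the carbonyl carbon. On one side of it stands C1, which bears a methyl group and a hydrogen; on the other stands C2, which bears a hydrogen and is double-bonded to C4. C4, joined to C1 as well, bears a phenyl ring with a cyano group in the meta position.

As drawn, from left to right, this step is an electrocyclic ring opening of a cyclobutenone to a vinylketene.

One bond breaks: C9-C1. Between atoms not yet joined, no new bond forms. The drawing also shows C4-C1 rising to a double bond, C9-C2 rising to a double bond, and C2-C4 dropping to a single bond. The methyl group stays on C1 and the aryl ring stays on C4.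

How high is the saddle point between these two structures? From which starting point is that height counted, and how far does the number move when the energy is taken at other levels on the same structures?

The terms of the count come first: what follows is electronic energy at ωB97M-V/def2-TZVP on geometries from B3LYP-D3(BJ)/def2-SVP in the gas phase wherever nothing else is named, with each barrier counted from the reactant at its lowest located minimum. Reaching the saddle point from `C[C@H]1C(=O)C=C1c1cccc(C#N)c1` takes a 27.7 kcal/mol barrier above the reactant at its lowest located minimum, in electronic energy at ωB97M-V/def2-TZVP//B3LYP-D3(BJ)/def2-SVP in the gas phase.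

Only one molecule stands on the left of the arrow, so there are no separated partners to count from. The minimum at the reactant end of the path is a starting point of its own, though. Counted from there, the climb comes to a 27.7 kcal/mol barrier above the minimum at the reactant end of the path, in electronic energy at ωB97M-V/def2-TZVP//B3LYP-D3(BJ)/def2-SVP in the gas phase.

Now the level, with the structures held fixed. One set of structures, the saddle point and the minima on both sides as optimised at B3LYP-D3(BJ)/def2-SVP, gives a barrier in electronic energy above the reactant at its lowest located minimum in the gas phase of 24.8 kcal/mol at B3LYP-D3(BJ)/def2-SVP, 25.7 kcal/mol at B3LYP/6-31G(d), 26.8 kcal/mol at M06-2X/def2-TZVP, 28.3 kcal/mol at ωB97X-D/def2-TZVP and 27.7 kcal/mol at ωB97M-V/def2-TZVP. Each of the other levels can also be read against the level of the geometries. Taken in turn, set against B3LYP-D3(BJ)/def2-SVP, B3LYP/6-31G(d)//B3LYP-D3(BJ)/def2-SVP moves the barrier, counted from the reactant at its lowest located minimum, by 0.9 kcal/mol, which counts as about the same, both in electronic energy in the gas phase. Next, set against B3LYP-D3(BJ)/def2-SVP, M06-2X/def2-TZVP//B3LYP-D3(BJ)/def2-SVP raises the barrier, counted from the reactant at its lowest located minimum, by 2.0 kcal/mol, both in electronic energy in the gas phase. Third, set against B3LYP-D3(BJ)/def2-SVP, ωB97X-D/def2-TZVP//B3LYP-D3(BJ)/def2-SVP raises the barrier, counted from the reactant at its lowest located minimum, by 3.5 kcal/mol, both in electronic energy in the gas phase.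

What remains is where the step leads: the open chain `C/C=C(/C=C=O)c1cccc(C#N)c1`, with the ring gone. The opening has a reaction energy between the minima at the two ends of the path, in electronic energy at ωB97M-V/def2-TZVP//B3LYP-D3(BJ)/def2-SVP in the gas phase that comes to 2.1 kcal/mol. The same two minima show a reaction energy between the minima at the two ends of the path, in electronic energy at B3LYP-D3(BJ)/def2-SVP in the gas phase that comes to 1.2 kcal/mol.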